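At the reactant end of the path stands the beta-lactam `C[N:2]1[C:6](=O)[CH2:9][C@@:1]1(C)C1OCCO1`, its ring closed and every drawn bond in place. The ring has four members. N2 is the ring nitrogen and carries a methyl group. C6 is the carbonyl carbon attached to N2, and C9 is a methylene carbon attached to C6. C1 joins C9 back to N2, bears a methyl group and is a stereocentre. Beside the lactam ring, the molecule holds a second ring, five-membered, with two oxygen atoms. That ring hangs on C1 through the carbon between its two oxygens.

The step as drawn is `C[N:2]1[C:6](=O)[CH2:9][C@@:1]1(C)C1OCCO1>>C[N:2]=[C:6]=O.C[C:1](C1OCCO1)=[CH2:9]`. As drawn, from left to right, this step is a [2+2] cycloreversion of a beta-lactam to an alkene and an isocyanate. Reading the two sides against each other, C9-C6 breaks and C1-N2 breaks, so the ring gives two separate molecules. On the right stand the isocyanate `C[N:2]=[C:6]=O`, in which N2-C6 rises to a double bond, and the alkene `[CH2:9]=[C:1](C)C1OCCO1`, in which C9-C1 rises to a double bond. The carbonyl oxygen stays on C6, and C9 is now the terminal carbon of the alkene. As drawn, the five-membered ring and both methyl groups stay attached as they were.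

Unless the sentence names something else, read every energy as electronic energy at B3LYP-D3(BJ)/def2-SVP in the gas phase and every barrier as measured from the minimum at the reactant end of the path. Throughout, by bond order is meant the Wiberg bond order in the IAO basis. The bonds to watch along the path are C9-C6 and C1-N2. 1% of the way along the stretch of the path in which the bonds change, the electronic energy at B3LYP-D3(BJ)/def2-SVP in the gas phase lies 20.1 kcal/mol above the minimum at the reactant end of the path; C9-C6 measures 1.52 Å (bond order 0.93), C1-N2 measures 1.68 Å (0.85).

Where on the way does the transition state lie? The transition state is reached at 66% of the stretch of the path in which the bonds change. At that place, what do C9-C6 and C1-N2 measure? 66% of the way along the stretch of the path in which the bonds change, the electronic energy at B3LYP-D3(BJ)/def2-SVP in the gas phase lies 53.7 kcal/mol above the minimum at the reactant end of the path; C9-C6 measures 1.85 Å (bond order 0.50), C1-N2 measures 2.40 Å (0.11). As a barrier, that height comes out as a barrier of 53.7 kcal/mol above the minimum at the reactant end of the path, in electronic energy at B3LYP-D3(BJ)/def2-SVP in the gas phase. Beside it stands a barrier of 56.9 kcal/mol above the minimum at the reactant end of the path, in electronic energy at ωB97M-V/def2-TZVP//B3LYP-D3(BJ)/def2-SVP in the gas phase.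

How far have the two breaking bonds gone in their change at that saddle point? At the transition state the two breaking bonds stand, on average, at 68% of their change in bond order; under 40% counts as early and over 60% as late, so it is late; the per cent of the stretch measures something else, the place on the way. Do C9-C6 and C1-N2 change together or one after the other? Along the path C9-C6 lags behind C1-N2. At what place on the way does each bond reach the midpoint of its change? C1-N2 has made half of its change by 41% of the stretch of the path in which the bonds change, and C9-C6 has made half of its change by 68% of that stretch. The path has a single stage.

Toward the close of the stretch, C9-C6 and C1-N2 come into view once more. 96% of the way along the stretch of the path in which the bonds change, the electronic energy at B3LYP-D3(BJ)/def2-SVP in the gas phase lies 42.5 kcal/mol above the minimum at the reactant end of the path; C9-C6 measures 2.29 Å (bond order 0.11), C1-N2 measures 2.59 Å (0.01). At 96% of that stretch the path is not yet at its end: the energy there lies 27.0 kcal/mol above the minimum at the product end of the path. The calculation gives a reaction energy that comes to 15.5 kcal/mol between the minima at the two ends of the path, in electronic energy at B3LYP-D3(BJ)/def2-SVP in the gas phase.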